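`CC(C)[C:5]#[N+:2][O-:7].C[C:6](C(F)(F)F)=[CH2:9]>>CC(C)[C:5]1=[N:2][O:7][CH2:9][C@:6]1(C)C(F)(F)F`

`CC(C)[C:5]#[N+:2][O-:7].C[C:6](F)=[CH2:9]>>CC(C)[C:5]1=[N:2][O:7][CH2:9][C@:6]1(C)F`

Read from left to right, both reactions drawn here are of one class: each is a 1,3-dipolar cycloaddition of a nitrile oxide to an alkene.

One change separates the two drawings: C6 of the alkene carries a trifluoromethyl group in the trifluoromethyl member and a single fluorine atom in the fluoro member. The nitrile oxide is the same molecule in both members: an isopropyl group on C5, C5 triple-bonded to N2, and N2 bonded to O7, with the positive formal charge on N2 and the negative one on O7. The alkene in each member has a methylene end, C9, double-bonded to C6, and C6 also bears a methyl group. The bond changes are the same in both members. Two bonds form, C5-C6 and O7-C9. C5-N2 drops to a double bond and C6-C9 drops to a single bond; no bond breaks. The changed group sits directly on C6, a reacting atom that gains a bond. Each product is a neutral ring of five atoms, an isoxazoline, running C5, N2, O7, C9, C6. In it C5 keeps the isopropyl group, C9 is a ring methylene bonded to O7, and C6 holds the methyl group and the changed group.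

The kind of energy and the level stay the same throughout: electronic energy, at B3LYP-D3(BJ)/def2-SVP; the zero of both barriers is the separated molecules; no structure is optimised anew in the solvent model: the geometries are the gas-phase ones; a gap is called only where it is larger than 1.0 kcal/mol.

In the gas phase the calculation gives 8.4 kcal/mol for the trifluoromethyl member and 14.2 kcal/mol for the fluoro member; the trifluoromethyl member's is the lower by 5.8 kcal/mol.

In a conductor-like polarizable continuum model of acetonitrile, the trifluoromethyl member has a barrier of 10.9 kcal/mol and the fluoro member one of 16.2 kcal/mol: the two lie 5.3 kcal/mol apart, and the trifluoromethyl member has the lower barrier.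

With the change of medium the trifluoromethyl member's barrier moves by +2.5 kcal/mol and the fluoro member's by +2.0 kcal/mol; the fluoro member's barrier less the trifluoromethyl member's makes a gap of +5.8 kcal/mol before the change and of +5.3 kcal/mol after, a move of 0.5 kcal/mol.

Over 781 counted pairs, made of 884 reactions of this class, by size, the median move is 1.6 kcal/mol for a barrier and 0.3 kcal/mol for a gap, and eight gaps of ten move by 0.7 kcal/mol or less; the order that is called in the gas phase, in 445 pairs, stands in the conductor-like model of acetonitrile in 388, is turned round in 1 and is too close to call in 56; the count takes in this pair too.

For a further pair of this class, the gap in the conductor-like model of acetonitrile is estimated as the gap in the gas phase, plus or minus 0.7 kcal/mol in eight cases of ten; a barrier by itself moves by 1.6 kcal/mol in the median, at least twice as far as a gap (0.3 kcal/mol); none of these numbers says how accurate the continuum model is.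

The gap of this pair moves by 0.5 kcal/mol, which lies within the 0.7 kcal/mol that covers eight cases of ten; the order of the two holds, with the trifluoromethyl member the lower in the gas phase as in the conductor-like model of acetonitrile.

How often such an estimate holds was counted on some computed cases of the class; for further cases it may hold less often.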